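Start with what the drawing itself shows: `C/[CH:9]=[CH:5]/[CH:2]=[CH:3]/Cl.c1coc(C[CH:4]=[O:8])c1>>C[C@H:9]1[CH:5]=[CH:2][C@@H:3](Cl)[O:8][C@@H:4]1Cc1ccco1`. A methyl group sits on C9, a chlorine atom sits on C3, and C4 carries a methylene link to a furan ring. C4 and O8 are the carbon and the oxygen of an aldehyde group. The new bonds are C9-C4 and C3-O8, and the ring they close holds C9, C5, C2, C3, O8 and C4. C4-O8 drops to a single bond, as do C9-C5 and C2-C3, while C5-C2 rises to a double bond.

The step drawn here, read from left to right, is a hetero-Diels-Alder reaction of a diene with a heterodienophile.

What has to be known before anyone quotes a barrier for this step? Which kind of energy is meant, and where does the count begin? A figure with those terms left open tells a careful reader very little, so the terms come now.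

The setting, unless another is named: electronic energy, ωB97M-V/def2-TZVP//B3LYP-D3(BJ)/def2-SVP, the gas phase, with a barrier measured from the separated molecules.

On that footing the step has a barrier that comes to 24.1 kcal/mol above the separated molecules, in electronic energy at ωB97M-V/def2-TZVP//B3LYP-D3(BJ)/def2-SVP in the gas phase. The bare electronic energy leaves out the vibrations, so they are the next thing to ask about. The zero-point term brings a barrier that comes to 26.2 kcal/mol above the separated molecules, in electronic energy with zero-point energy at ωB97M-V/def2-TZVP//B3LYP-D3(BJ)/def2-SVP in the gas phase. Enthalpy brings a barrier that comes to 25.2 kcal/mol above the separated molecules, in enthalpy at ωB97M-V/def2-TZVP//B3LYP-D3(BJ)/def2-SVP in the gas phase. Free energy, in its harmonic form, brings a barrier that comes to 40.0 kcal/mol above the separated molecules, in free energy (harmonic, 1 atm) at ωB97M-V/def2-TZVP//B3LYP-D3(BJ)/def2-SVP in the gas phase.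

How are the soft vibrations handled? The treatment of low modes after Grimme gives each vibration an entropy between that of a harmonic oscillator and that of a free rotor, closer to the rotor the softer the vibration, and it keeps zero-point energy and enthalpy harmonic. This treatment gives a barrier that comes to 40.8 kcal/mol above the separated molecules, in free energy (low modes after Grimme, 1 atm) at ωB97M-V/def2-TZVP//B3LYP-D3(BJ)/def2-SVP in the gas phase.

The standard state remains open. The harmonic treatment, on the molar scale, gives a barrier that comes to 38.1 kcal/mol above the separated molecules, in free energy (harmonic, 1 M) at ωB97M-V/def2-TZVP//B3LYP-D3(BJ)/def2-SVP in the gas phase. The low-mode treatment, on that same scale, gives a barrier that comes to 38.9 kcal/mol above the separated molecules, in free energy (low modes after Grimme, 1 M) at ωB97M-V/def2-TZVP//B3LYP-D3(BJ)/def2-SVP in the gas phase.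

All of these count from the separated molecules. The two partners can also meet in a complex, and that minimum is a second place to begin the count. From there the step has a barrier that comes to 27.6 kcal/mol above the complex of the two partners, in electronic energy at ωB97M-V/def2-TZVP//B3LYP-D3(BJ)/def2-SVP in the gas phase. The low-mode free energy from the same complex comes to a barrier that comes to 31.4 kcal/mol above the complex of the two partners, in free energy (low modes after Grimme, 1 atm) at ωB97M-V/def2-TZVP//B3LYP-D3(BJ)/def2-SVP in the gas phase.

How far apart do the two zeros lie?

Counted from the complex of the two partners the barrier in electronic energy at B3LYP-D3(BJ)/def2-SVP in the gas phase is 5.0 kcal/mol higher than counted from the separated molecules. The depth of the complex is no sharp number here: in a double-zeta basis close partners borrow each other's basis functions, and that lowers both the complex and the transition state by a few kcal/mol against the separated molecules.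

One question is left: where does the step lead?

The step has a -26.7 kcal/mol reaction energy between the minima at the two ends of the path, in electronic energy at B3LYP-D3(BJ)/def2-SVP in the gas phase. It also has a -29.3 kcal/mol reaction energy between the minima at the two ends of the path, in electronic energy at ωB97M-V/def2-TZVP//B3LYP-D3(BJ)/def2-SVP in the gas phase.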